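`CO[c:9]1o[cH:8][cH:7][cH:2]1.COC(OC)[CH:3]=[O:4]`

Two bonds to make, C8-C3 and C9-O4, and I read them off `CO[c:9]1o[cH:8][cH:7][cH:2]1.COC(OC)[CH:3]=[O:4]>>COC(OC)[C@H:3]1[C@H:8]2O[C@:9](OC)([CH:2]=[CH:7]2)[O:4]1`. No bond breaks outright. C3-O4 drops to a single bond. C2-C9 drops to a single bond, and so does C8-C7. C7-C2 rises to a double bond. C9 carries the methoxy group, C3 carries the dimethoxymethyl group, and the ring oxygen stays as a bridge between C8 and C9 in the product.

The step drawn here, read from left to right, is a hetero-Diels-Alder reaction of a diene with a heterodienophile.

At the saddle point the reacting atoms form a ring of six atoms, and the arrangement is exo. That saddle point and the minima on both sides were optimised at B3LYP-D3(BJ)/def2-SVP. Every other level is a single point on those structures. How high is the barrier at each of them? And how far does each number stand from the one at the geometry's own level?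

Convention first: unless something else is named, an energy here is an electronic energy at B3LYP-D3(BJ)/def2-SVP in the gas phase and a barrier is counted from the separated molecules.

I start with a barrier of 14.0 kcal/mol at B3LYP/6-31G(d)//B3LYP-D3(BJ)/def2-SVP in the gas phase, in electronic energy, above the separated molecules. Keeping that functional and changing the basis set, I get a barrier of 15.2 kcal/mol at B3LYP/def2-SVP//B3LYP-D3(BJ)/def2-SVP in the gas phase, in electronic energy, above the separated molecules. The last level in my run gives a barrier of 12.5 kcal/mol at M06-2X/def2-TZVP//B3LYP-D3(BJ)/def2-SVP in the gas phase, in electronic energy, above the separated molecules.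

Now the energy of the step itself, in the same order. I write down a -1.5 kcal/mol reaction energy at B3LYP/6-31G(d)//B3LYP-D3(BJ)/def2-SVP in the gas phase, in electronic energy, between the separate, relaxed molecules of the two sides. The other basis set gives a 0.3 kcal/mol reaction energy at B3LYP/def2-SVP//B3LYP-D3(BJ)/def2-SVP in the gas phase, in electronic energy, between the separate, relaxed molecules of the two sides. Next comes a -8.7 kcal/mol reaction energy at M06-2X/def2-TZVP//B3LYP-D3(BJ)/def2-SVP in the gas phase, in electronic energy, between the separate, relaxed molecules of the two sides. The geometry's own level gives a -6.9 kcal/mol reaction energy at B3LYP-D3(BJ)/def2-SVP in the gas phase, in electronic energy, between the separate, relaxed molecules of the two sides.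

Now the shifts. My reference is a barrier of 7.9 kcal/mol at B3LYP-D3(BJ)/def2-SVP in the gas phase, in electronic energy, above the separated molecules. I take the levels in the same order again. Set against B3LYP-D3(BJ)/def2-SVP, B3LYP/6-31G(d)//B3LYP-D3(BJ)/def2-SVP raises the barrier, counted from the separated molecules, by 6.1 kcal/mol; both barriers are in electronic energy in the gas phase. What about the dispersion term? At B3LYP-D3(BJ)/def2-SVP, in electronic energy, the D3(BJ) dispersion term lowers the barrier, counted from the separated molecules, by 7.3 kcal/mol. One level remains. Set against B3LYP-D3(BJ)/def2-SVP, M06-2X/def2-TZVP//B3LYP-D3(BJ)/def2-SVP raises the barrier, counted from the separated molecules, by 4.6 kcal/mol; both barriers are in electronic energy in the gas phase.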